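Which bonds have to be made and which broken in `COC(=O)[C:4](/[CH:3]=[N:8]/c1ccco1)=[N+:6]=[N-:1]>>COC(=O)[c:4]1[cH:3][n:8](-c2ccco2)[n:1][n:6]1`? N8-N1 forms, and it is the one new bond; as drawn, no bond breaks. C3-C4 gains double-bond character, and N8-C3 and C4-N6 each drop to a single bond, while N6-N1 joins the two diazo nitrogens on both sides. The product `COC(=O)[c:4]1[cH:3][n:8](-c2ccco2)[n:1][n:6]1` has a five-membered ring of C3, C4, N6, N1 and N8, with the ester group on C4 and the furan ring on N8.

The step drawn here, read from left to right, is a ring closure of an alpha-diazoimine to a 1,2,3-triazole.

The saddle point and the minima on both sides were optimised at B3LYP-D3(BJ)/def2-SVP, and every other level here is a single point on those geometries. How far does the barrier for this one step depend on the level? For all that comes, energies are given in electronic energy at B3LYP-D3(BJ)/def2-SVP in the gas phase, unless something else is named, and a barrier is counted from the reactant at its lowest located minimum.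

What does a new basis set on the same functional do to the barrier? Set against B3LYP-D3(BJ)/def2-SVP, B3LYP-D3(BJ)/def2-TZVP//B3LYP-D3(BJ)/def2-SVP moves the barrier, counted from the reactant at its lowest located minimum, by 0.9 kcal/mol, which counts as about the same, both in electronic energy in the gas phase.

And a new functional on the same basis set? Set against B3LYP-D3(BJ)/def2-SVP, ωB97X-D/def2-SVP//B3LYP-D3(BJ)/def2-SVP raises the barrier, counted from the reactant at its lowest located minimum, by 1.2 kcal/mol, both in electronic energy in the gas phase.

Two levels remain, and they share a third functional, each with a basis set of its own. What do they do? Set against B3LYP-D3(BJ)/def2-SVP, M06-2X/6-31G(d)//B3LYP-D3(BJ)/def2-SVP raises the barrier, counted from the reactant at its lowest located minimum, by 2.8 kcal/mol, both in electronic energy in the gas phase. Set against B3LYP-D3(BJ)/def2-SVP, M06-2X/6-311+G(d,p)//B3LYP-D3(BJ)/def2-SVP raises the barrier, counted from the reactant at its lowest located minimum, by 4.2 kcal/mol, both in electronic energy in the gas phase.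

What, then, are the barriers themselves, taken in the same order? The ring closure faces a 9.6 kcal/mol barrier in electronic energy above the reactant at its lowest located minimum at B3LYP-D3(BJ)/def2-SVP in the gas phase. Next stands a 10.4 kcal/mol barrier in electronic energy above the reactant at its lowest located minimum at B3LYP-D3(BJ)/def2-TZVP//B3LYP-D3(BJ)/def2-SVP in the gas phase. Then comes a 10.8 kcal/mol barrier in electronic energy above the reactant at its lowest located minimum at ωB97X-D/def2-SVP//B3LYP-D3(BJ)/def2-SVP in the gas phase. The calculation goes on with a 12.4 kcal/mol barrier in electronic energy above the reactant at its lowest located minimum at M06-2X/6-31G(d)//B3LYP-D3(BJ)/def2-SVP in the gas phase. The last entry is a 13.8 kcal/mol barrier in electronic energy above the reactant at its lowest located minimum at M06-2X/6-311+G(d,p)//B3LYP-D3(BJ)/def2-SVP in the gas phase.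

What separates the two ends of the step, from the open chain to the closed ring? The starting entry is a reaction energy in electronic energy between the separate, relaxed molecules of the two sides at B3LYP-D3(BJ)/def2-SVP in the gas phase that comes to -6.8 kcal/mol. Next stands a reaction energy in electronic energy between the separate, relaxed molecules of the two sides at B3LYP-D3(BJ)/def2-TZVP//B3LYP-D3(BJ)/def2-SVP in the gas phase that comes to -5.1 kcal/mol. Then comes a reaction energy in electronic energy between the separate, relaxed molecules of the two sides at ωB97X-D/def2-SVP//B3LYP-D3(BJ)/def2-SVP in the gas phase that comes to -13.4 kcal/mol. The calculation goes on with a reaction energy in electronic energy between the separate, relaxed molecules of the two sides at M06-2X/6-31G(d)//B3LYP-D3(BJ)/def2-SVP in the gas phase that comes to -12.7 kcal/mol. The last entry is a reaction energy in electronic energy between the separate, relaxed molecules of the two sides at M06-2X/6-311+G(d,p)//B3LYP-D3(BJ)/def2-SVP in the gas phase that comes to -9.9 kcal/mol.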